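I start with what the forecaster could see: the two drawn structures, the list of bonds that change, the method and the medium. It could see no energy, no length, no bond order. I want to hold to that same view for a while.

The structures. Partner A is `[C-:7]#[O+:6]`, which bears O6 and C7, and partner B is `CO[C:2](=O)[NH:8]O`, which bears C2 and N8. The whole step is `[C-:7]#[O+:6].CO[C:2](=O)[NH:8]O>>CO[C:2](=O)[C:7](=[O:6])[NH:8]O`. I read the changes off the drawing. C7-C2 forms. N8-C7 forms. N8-C2 breaks. So C7 ends up wedged between C2 and N8, and the product is `CO[C:2](=O)[C:7](=[O:6])[NH:8]O`. The methoxy group stays on C2 and the hydroxyl group stays on N8. Three of the labelled atoms, C2, C7 and N8, make a ring at the saddle point, and O6 hangs outside it.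

Now the forecast. The forecaster pictured a single shift of N8 from C2 to C7 across the new carbon-carbon bond. It reasoned that the lone pair on nitrogen is delocalised into the neighbouring carbonyl group, so the bond to be broken should be strong. It thought the carbon of partner A only weakly nucleophilic toward a neutral carbonyl carbon. The forecaster judged that the dicarbonyl product would not pay back the cost on the way up. The hydroxyl and methoxy groups were expected to help slightly, and the forecaster assumed that they open no other route. The barrier should therefore be large, it concluded. For the geometry, the forecaster expected the old bond to nitrogen to be stretched but still present, and it expected the new bond to nitrogen to be on its way. It pictured the nitrogen roughly midway between its old and its new carbon, so the transition state should be central.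

Time for the numbers. I begin with the geometry around nitrogen. The new bond comes out of the optimised saddle point as N8-C7 at 1.78 Å at the transition state. Checked against that: the forecast of 1.75 Å for N8-C7 was 0.03 Å too short, which counts as a hit. Next I look at the old bond to nitrogen. The same structure has N8-C2 at 1.65 Å. The forecast of 1.85 Å for N8-C2 was 0.20 Å too long.

How far have the bonds come? A convention is needed here: charges are IAO charges and bond orders are Wiberg bond orders in the IAO basis, at B3LYP-D3(BJ)/def2-SVP. With that fixed, C7-C2 has covered 86% of the way to its product bond order at the transition state. For the two bonds at nitrogen, N8-C7 has covered 46% of the way to its product bond order, and N8-C2 has covered 45% of the way to its product bond order. I step back to the whole set: on average the three forming and breaking bonds stand at 59% of their change in bond order. On the place of the saddle point along the path, the blind forecast that the transition state would be central holds: the transition state is central.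

Only the height is left. I fix the convention: unless something else is named, an energy here is an electronic energy at ωB97M-V/def2-TZVP on geometries from B3LYP-D3(BJ)/def2-SVP in the gas phase, and a barrier is counted from the complex of the two partners. The calculation gives a 63.1 kcal/mol barrier in electronic energy above the complex of the two partners at ωB97M-V/def2-TZVP//B3LYP-D3(BJ)/def2-SVP in the gas phase. As for the height, the blind forecast of 58.0 kcal/mol for the barrier in electronic energy above the complex of the two partners at ωB97M-V/def2-TZVP//B3LYP-D3(BJ)/def2-SVP in the gas phase was 5.1 kcal/mol too low.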